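`C/[C:7]([OH:6])=[C:1](\C)[C:2](N)=O`

The bonds C2-O6, C2-C1, C7-O6 and C7-C1: which are made and which are broken in `C/[C:7]([OH:6])=[C:1](\C)[C:2](N)=O>>C[C:7]#[C:1]C.N[C:2](=O)[OH:6]`, and what margin do I keep for the barrier of a further step of this kind?

A carbon-oxygen bond forms, a carbon-carbon bond breaks, a carbon-oxygen bond breaks and a carbon-carbon double bond becomes a triple bond: this pattern the step shares with the other members of its class, steps that start from one molecule, all from a public data set, all recomputed at one level. Membership goes by the changing bonds and by which of them share an atom, not by what else the molecule bears; the largest member has 10 non-hydrogen atoms.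

Let us take your bonds from the drawing. The reactant is one open-chain molecule built on the double bond between C7 and C1. C7 bears a methyl group and the hydroxyl oxygen O6. C1 bears a further methyl group and the amide carbon C2, and C2 carries an amino group and a doubly bonded oxygen. Of your four bonds, C2-O6 forms, C2-C1 breaks and C7-O6 breaks. At the saddle point, C1, C2, O6 and C7 make up a ring of four atoms. The one molecule gives two. One is an alkyne: C7-C1 rises to a triple bond, and each of these two carbons bears one methyl group beside it. The other is carbamic acid, in which C2 now bears the hydroxyl oxygen O6 next to its amino group and its doubly bonded oxygen.

B3LYP-D3(BJ)/def2-SVP, gas phase, for energies, geometries and harmonic frequencies alike; in this class one molecule passes through the saddle point, and both barriers count from the minimum at the reactant end of the path. Zero-point energy is what a molecule's vibrations keep at absolute zero; a barrier takes in its change from starting point to saddle point. This step's barrier is 98.0 kcal/mol in electronic energy and 94.7 kcal/mol with zero-point energy: a correction of -3.3 kcal/mol. Four in five of 78 counted steps of the class show a correction from -4.2 kcal/mol to -2.4 kcal/mol, median -3.4 kcal/mol; this step's correction lies inside that range. A margin of 1.0 kcal/mol around the electronic barrier less 3.4 kcal/mol took in at least four in five of these steps: keep it for a further step. Here: 98.0 kcal/mol less 3.4 kcal/mol leaves 94.6 kcal/mol, against 94.7 kcal/mol computed: 0.1 kcal/mol apart, inside the margin.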